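`CC(C)(C)[C:7](=O)[O:3]/[CH:4]=[CH:5]\[CH:2]=[N:9]\C`

A tert-butyl group and a carbonyl oxygen sit on C7, the acyl carbon of the reactant in `CC(C)(C)[C:7](=O)[O:3]/[CH:4]=[CH:5]\[CH:2]=[N:9]\C>>CC(C)(C)[C:7](=O)[N:9](C)/[CH:2]=[CH:5]\[CH:4]=[O:3]`, and the remaining bond of C7 runs to O3. O3 is the ester oxygen and joins this acyl group to C4, a vinylic carbon with one hydrogen. C4 is double-bonded to C5, which carries one hydrogen and a single bond to C2. C2, with one hydrogen of its own, is the imine carbon, double-bonded to N9, and N9 carries a methyl group. The reactant is an enol ester and a methyl imine in one chain, with the ester oxygen O3 at one end and the imine nitrogen N9 at the other. The acyl group moves from oxygen to nitrogen along this chain: N9-C7 forms and O3-C7 breaks. In the same step C4-O3 rises to a double bond, C5-C4 drops to a single bond, C2-C5 rises to a double bond and N9-C2 drops to a single bond. In the product, N9 is an amide nitrogen bearing the acyl group, and C4 is an aldehyde carbon. A card (the numbers of one class's reactions, counted together) of this reaction's class rests on 36 reactions that we have computed ourselves; each is, as drawn, a 1,5-shift of an acyl group from oxygen to nitrogen; all of them start from a 3-(methylimino)prop-1-enyl carboxylate, carbonate, carbamate or thiocarbonate, a 3-(methylimino)prop-1-enyl acetate with a group at position 2, a 3-iminoprop-1-enyl acetate with a carbon group other than methyl on nitrogen, or a 3-(methylimino)prop-1-enyl carboxylate with methyl at position 1 (the carbon that bears oxygen) and a carbon group at position 3 (the imine carbon). The level is ωB97M-V/def2-TZVP//B3LYP-D3(BJ)/def2-SVP in the gas phase, the energies are electronic, and a barrier counts from the minimum at the reactant end of the path. On the card the middle eight tenths of the barriers run from 7.3 kcal/mol to 15.5 kcal/mol, around a median of 10.2 kcal/mol. The card's test on itself: each member is left out in turn and given the median of the others; the mean absolute error is 2.1 kcal/mol, and 58% of the estimates lie within two kcal/mol. The other members' median gives this reaction 10.1 kcal/mol. This reaction's barrier from the calculation itself is 12.5 kcal/mol. Held against the range that eight in ten of the card's barriers fill, this barrier lies inside it. The estimate missed by 2.4 kcal/mol, too low; that is about as large as the card's mean error of 2.1 kcal/mol. At the saddle point, N9-C7 measures 1.83 Å to 1.88 Å in eight of ten of the card's reactions, 1.84 Å by the card's estimate and 1.87 Å in the calculation; O3-C7 measures 1.50 Å to 1.60 Å in eight of ten of the card's reactions, 1.54 Å by the card's estimate and 1.61 Å in the calculation.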